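How high is the barrier of the step `[CH:3]#[N+:1][NH-:4].COC(C[C:8]#[CH:2])OC>>COC(C[c:8]1[cH:3][n:1][nH:4][cH:2]1)OC`, and what does its transition state look like?

The forecaster saw only the structures, the bonds that change, the level, the medium and the question, and it saw no number of the calculation. The step drawn here, read from left to right, is a 1,3-dipolar cycloaddition of a nitrile imine to an alkyne. Partner A is `[CH:3]#[N+:1][NH-:4]`, which bears N1, C3 and N4, and partner B is `[CH:2]#[C:8]CC(OC)OC`, which bears C2 and C8. In partner A, C3 carries a triple bond to N1, which bears a positive formal charge, and N1 is joined to N4, which bears a negative one. In partner B, C8 and C2 share the triple bond, C2 carries a hydrogen, and C8 carries the methylene group that leads to the dimethyl acetal carbon. C3-C8 and N4-C2 form, and the atoms C3, N1, N4, C2 and C8 close a five-membered ring that keeps the acetal chain on C8.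

The forecaster reasoned that the step would release a great deal of energy, with two strong sigma bonds replacing two weaker pi interactions. A step this exothermic should have an early transition state with long forming bonds. The forecaster reasoned that C3 would be the stronger nucleophilic end of the dipole, so C3-C8 should be shorter than N4-C2 at the transition state. The barrier of a gas-phase addition of this parent dipole should be small. The forecaster assumed that the alkyl chain would give the alkyne no real activation. It also thought that joining C3 to the more substituted alkyne carbon would cost a little, so the barrier should stand slightly above the lowest values for this dipole with unactivated alkynes.

Now to the calculation. The path has a single stage. The saddle point has a single imaginary frequency of 411i cm-1. The first question is the geometry of the forming bonds. The calculation finds C3-C8 measuring 2.27 Å at the transition state, and the forecast of 2.25 Å for C3-C8 came out 0.02 Å too short, which counts as a hit. At the nitrogen end, the optimised structure has N4-C2 measuring 2.46 Å, and the forecast of 2.38 Å for N4-C2 came out 0.08 Å too short, which counts as a hit. For scale, the path ends with C3-C8 measuring 1.42 Å at the product end of the path and N4-C2 measuring 1.36 Å.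

How far have the bonds come? The charges are IAO charges and the bond orders are of Wiberg's kind, in the IAO basis, at B3LYP-D3(BJ)/def2-SVP. The two forming bonds show a bond order of 0.24 for C3-C8 at the transition state and a bond order of 0.20 for N4-C2. Within the partners, the saddle point has a bond order of 2.13 for C3-N1, a bond order of 2.63 for C8-C2 and a bond order of 1.49 for N1-N4. C3-C8 stands at 18% of its change in bond order, and N4-C2 stands at 15% of its change in bond order. The two forming bonds have made 17% of their change in bond order on average, and the blind forecast that the transition state would be early holds: this is an early transition state.

The energies come last. The level is ωB97M-V/def2-TZVP//B3LYP-D3(BJ)/def2-SVP in the gas phase, the energies are given in electronic energy and a barrier is counted from the separated molecules, unless something else is named. The step as drawn has a reaction energy of -110.8 kcal/mol at ωB97M-V/def2-TZVP//B3LYP-D3(BJ)/def2-SVP in the gas phase, in electronic energy, between the separate, relaxed molecules of the two sides. Distorting the partners into their transition-state shapes has a price, and the electronic distortion energy of partner A at B3LYP-D3(BJ)/def2-SVP in the gas phase, 10.9 kcal/mol, is larger than that of partner B, 6.6 kcal/mol. Against that stands an electronic interaction energy of -12.0 kcal/mol between the two distorted partners at the transition state at B3LYP-D3(BJ)/def2-SVP in the gas phase. The 10.9 kcal/mol of electronic energy to distort partner A, the 6.6 kcal/mol of electronic energy to distort partner B and the electronic interaction energy of -12.0 kcal/mol between them add up to the barrier of 5.5 kcal/mol in electronic energy above the separated molecules at B3LYP-D3(BJ)/def2-SVP in the gas phase. The final figure is an 8.9 kcal/mol barrier at ωB97M-V/def2-TZVP//B3LYP-D3(BJ)/def2-SVP in the gas phase, in electronic energy, above the separated molecules. The blind forecast of 13.0 kcal/mol for the barrier in electronic energy above the separated molecules at ωB97M-V/def2-TZVP//B3LYP-D3(BJ)/def2-SVP in the gas phase came out 4.1 kcal/mol too high.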